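How far along its path does the saddle point of this step lie, and where does that stand among the steps of its class?

The structures of `C[N:8]([C:6](c1ccc(Br)cc1)=[O:2])[SiH:1](C)C>>C/[N:8]=[C:6](\c1ccc(Br)cc1)[O:2][SiH:1](C)C` show what sits on the reacting atoms. Si1 carries one hydrogen and two methyl groups, on both sides of the arrow. N8 carries a methyl group, on both sides as well. C6 carries a para-bromophenyl group, with the bromine at the position of that group opposite its bond to C6. O2 carries no substituent of its own: on the left it is bonded to C6 alone, and on the right it is bonded to C6 and Si1.

The step drawn here, read from left to right, is a 1,3-shift of a silyl group from nitrogen to oxygen.

The reactant is a silylated amide. N8 has three bonded partners in it, namely its methyl group, C6 and Si1, and C6 bears the doubly bonded O2. The product is a silyl imidate, in which N8 is doubly bonded to C6 and the silicon sits on O2. Reactant and product are isomers: one molecule goes in, one comes out, and every atom of the left side stands on the right side.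

Four bonds between the labelled atoms change in this one step. Si1-O2 forms. Si1-N8 breaks. N8-C6 rises to a double bond. C6-O2 drops to a single bond. One bond thus forms and one breaks, while the other two change their order as drawn. In both structures N8 and O2 are attached to C6, so the silicon moves between two atoms that share a neighbour.

A count of the bonds at each reacting atom gives the same result on both sides. Si1 has four bonds, to its hydrogen, its two methyl groups and one heteroatom. N8 has three bonds, counting the double bond twice on the right. C6 has four on the same count, and O2 has two. Neither structure bears a formal charge. The hydrogen on Si1, the methyl groups and the para-bromophenyl group all stay where they are drawn, and the bromine stays on its carbon.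

At B3LYP-D3(BJ)/def2-SVP in the gas phase: electronic energies, counted from the minimum at the reactant end of the path; a bond's progress is the share made of its change in Wiberg bond order between the path's two ends.

This step's barrier is 14.2 kcal/mol and its reaction energy +3.3 kcal/mol.

The saddle point has Si1-O2 at 1.98 Å (bond order 0.41) and Si1-N8 at 2.01 Å (bond order 0.47).

On the mean the two forming and breaking bonds have come 48% of their way at the saddle point; the 75 steps of its class computed alike show a median of 50%, eight of ten between 47% and 55%: this step lies at the lower edge of that span, within a point of its end.

Halved at the median of their reaction energies, +4.7 kcal/mol, these steps show a median of 48% at the saddle points of the less uphill half and of 51% in the other half: in this class the bonds have come less far at the saddle points of the less uphill steps; this step is of the less uphill half.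

Three classes computed alike, in the order of their median reaction energies, each with that median and with the median of how far the bonds have come at its saddle points: 357 steps of the kind a 1,3-dipolar cycloaddition of a nitrile sulfide to an alkyne: -75.0 kcal/mol, 18%; 32 steps of the kind a 1,3-shift of boron from carbon to oxygen in an alpha-boryl ketone: -14.0 kcal/mol, 52%; this step's own class, 75 steps: +4.7 kcal/mol, 50%.

Within 5 points of the median of this step's class: there lie eight of ten or more of its steps, and so much a next step of the class has to allow for; less far the less uphill that next step is.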